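What does one oxygen atom, set between a silicon atom and a small ring, do to a barrier?

Start with the trimethylsilyl member, `C[Si](C)(C)[C@@H:5]1[CH:3]=[CH:2][C:9]1=O`. Its four-membered ring runs C5, C3, C2, C9: C9 is the carbonyl carbon, C2 and C3 share the ring's double bond, and C5 carries the silicon group and closes the ring back onto C9. The trimethylsiloxy member, `C[Si](C)(C)O[C@@H:5]1[CH:3]=[CH:2][C:9]1=O`, has the same ring, and an oxygen atom stands between the silicon and C5. Nothing else differs.

Which bonds change? The reaction as drawn is `C[Si](C)(C)[C@@H:5]1[CH:3]=[CH:2][C:9]1=O>>C[Si](C)(C)/[CH:5]=[CH:3]\[CH:2]=[C:9]=O`. C9-C5 breaks, and the ring opens to a chain that ends in a ketene. C3-C5 rises to a double bond. C2-C3 drops to a single bond. C9-C2 rises to a double bond. The trimethylsiloxy member is drawn with the same changes, `C[Si](C)(C)O[C@@H:5]1[CH:3]=[CH:2][C:9]1=O>>C[Si](C)(C)O/[CH:5]=[CH:3]\[CH:2]=[C:9]=O`. The varied group sits directly on C5, one end of the bond that breaks.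

Three questions are open. What does the change at C5 do to the barrier? What does each end of the breaking bond look like at the transition state? And where does each step end?

The barrier comes first. Energies are given in electronic energy at ωB97M-V/def2-TZVP//B3LYP-D3(BJ)/def2-SVP in the gas phase, unless something else is named, and a barrier is counted from the reactant at its lowest located minimum. Set side by side in the calculation, going from the trimethylsiloxy member to the trimethylsilyl member lowers the barrier in electronic energy above the reactant at its lowest located minimum at ωB97M-V/def2-TZVP//B3LYP-D3(BJ)/def2-SVP in the gas phase by 14.3 kcal/mol, from 37.8 kcal/mol to 23.5 kcal/mol.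

Now the transition state of each member, beginning with the bond that breaks, the one with the varied group at one of its ends. The charges are IAO charges and the bond orders are of Wiberg's kind, in the IAO basis, at B3LYP-D3(BJ)/def2-SVP. How far has C9-C5 come? In the calculation, the share of its change in bond order that C9-C5 has made at the transition state of the trimethylsiloxy member, 56%, and that at the transition state of the trimethylsilyl member, 58%, are about the same. As for where each saddle point lies along its path, the transition state is central in both members.

Charge is the next question, and C5 is the atom to ask about, as the bearer of the group that was changed. The charge on C5 at the transition state of the trimethylsilyl member, -0.51 e, is more negative than that at the transition state of the trimethylsiloxy member, 0.00 e. C9 stands at the other end of the breaking bond and carries the carbonyl oxygen in both members. There, the charge on C9 at the transition state of the trimethylsiloxy member, 0.36 e, is more negative than that at the transition state of the trimethylsilyl member, 0.40 e.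

Where does each step end? Both chains are drawn with the same ketene end, and they differ at C5 in the group it bears. Over the whole step, the calculation has it that the reaction energy in electronic energy between the separate, relaxed molecules of the two sides at ωB97M-V/def2-TZVP//B3LYP-D3(BJ)/def2-SVP in the gas phase for the trimethylsilyl member, -2.1 kcal/mol, is higher than that for the trimethylsiloxy member, -7.2 kcal/mol.

What do the barriers look like at the level that produced the geometries? The barrier in electronic energy above the reactant at its lowest located minimum at B3LYP-D3(BJ)/def2-SVP in the gas phase for the trimethylsiloxy member, 34.1 kcal/mol, is higher than that for the trimethylsilyl member, 20.7 kcal/mol.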